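The reactant `[NH2:6][CH2:8]C(O)(O)C(N)(O)O` carries its reacting centre at one end of a three-carbon chain. C8 is a methylene carbon bearing the two hydrogens H8a and H8b, the amino nitrogen N6, and a neighbouring carbon that holds two hydroxyl groups. Beyond that carbon stands another with two hydroxyl groups and a second amino group. The labelled reaction is `NC(O)(O)C(O)(O)[CH2:8][NH2:6]>>NC(O)(O)C(O)(O)[C-:8]=[NH2+:6].[H][H]`. As drawn, C8-H8a breaks, C8-H8b breaks, and H8a-H8b forms, so that dihydrogen leaves from a single carbon. What remains is `NC(O)(O)C(O)(O)[C-:8]=[NH2+:6]`, drawn with a negative formal charge on C8 and a positive one on N6. The three reacting atoms C8, H8a and H8b make up a ring of three atoms at the transition state.

From the structures alone, a forecaster reasoned as follows. The forecaster argued that loss of dihydrogen from a saturated carbon with no metal and no strong base should be very unfavourable. It reasoned that two strong bonds to hydrogen would have to be given up, and that the charge-separated product should be costly in the gas phase, so the barrier was expected to be very high. The forecaster inferred from the same cost that the transition state should come late. Both hydrogens stand on the same atom, and the forecaster expected the two bonds from carbon to hydrogen to lengthen together. The forecaster pictured no intermediate and no plateau, so the path should run in a single stage.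

Two conventions come ahead of the numbers. For the energies, what follows is electronic energy at B3LYP-D3(BJ)/def2-SVP in the gas phase wherever nothing else is named, with each barrier counted from the minimum at the reactant end of the path. For the bonds, the bond orders are of Wiberg's kind, in the IAO basis.

The path is followed from the reactant end. Near the start of the stretch the thing to look at is how the two hydrogens on C8 compare with each other: at 4% of the stretch of the path in which the bonds change the electronic energy at B3LYP-D3(BJ)/def2-SVP in the gas phase is 35.6 kcal/mol above the minimum at the reactant end of the path, with H8a-H8b at 1.76 Å (bond order 0.00), C8-H8a at 1.10 Å (0.94), C8-H8b at 1.46 Å (0.76).

The next place to look is the top of the profile, where the distance between the two hydrogens and the two bonds to C8 can be read side by side. The calculation finds that at 50% of that stretch the energy is 81.4 kcal/mol, with H8a-H8b at 1.09 Å (bond order 0.31), C8-H8a at 1.23 Å (0.63), C8-H8b at 2.05 Å (0.37). This point is the saddle point itself: the transition state comes at 50% of the stretch of the path in which the bonds change.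

Where, then, does the transition state lie with respect to the bond changes? On its position, the blind forecast that the transition state would be late does not hold: judged by how far the bond changes have come, the transition state is central.

Do the two bonds from C8 to hydrogen change as a pair? The calculation finds that C8-H8b is half changed at 35% of the stretch of the path in which the bonds change, whereas C8-H8a is half changed at 56% of that stretch. On the sequence, the blind forecast that the two bonds would change together along the path does not hold: along the path C8-H8b changes before C8-H8a. The new bond between the hydrogens can be set against the same scale: H8a-H8b is half changed at 56% of the stretch of the path in which the bonds change.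

How many stages does the path have? On its shape, the blind forecast that the path would run in one stage holds: along the path the bonds change in one stage.

There remains the height of the climb. For the path itself the calculation gives a barrier of 81.4 kcal/mol in electronic energy above the minimum at the reactant end of the path at B3LYP-D3(BJ)/def2-SVP in the gas phase. A single-point energy on the same geometries gives a barrier of 88.1 kcal/mol in electronic energy above the minimum at the reactant end of the path at ωB97M-V/def2-TZVP//B3LYP-D3(BJ)/def2-SVP in the gas phase. On the barrier of the path, the blind forecast of 90.0 kcal/mol for the barrier in electronic energy above the minimum at the reactant end of the path at B3LYP-D3(BJ)/def2-SVP in the gas phase came out 8.6 kcal/mol too high.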